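What exactly changes in this step, atom by atom?

Start with the groups around the reacting atoms in the drawing: `C[C:6](=[O:9])[N:8](C)[SiH2:3]C(F)F>>C/[C:6]([O:9][SiH2:3]C(F)F)=[N:8]\C`.

The step drawn here, read from left to right, is a 1,3-shift of a silyl group from nitrogen to oxygen.

On the left stands an amide. C6 carries a methyl group, a double bond to O9 and a single bond to N8. N8 has three neighbours: C6, the carbon of a methyl group, and Si3. Si3 bears two hydrogens and a difluoromethyl group, and O9 has C6 as its only neighbour.

On the right stands a silyl imidate. N8 now has two neighbours, C6 and the methyl carbon, while O9 has two as well, C6 and Si3.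

Between the two sides, Si3-O9 forms and Si3-N8 breaks. N8-C6 rises to a double bond, and C6-O9 drops to a single bond.

One set of geometries, optimised at B3LYP-D3(BJ)/def2-SVP, serves both levels; the energies are electronic, in the gas phase; a reaction energy is the difference between the reactant and the product, each at its lowest located minimum. This step's reaction energy reads 3.6 kcal/mol at M06-2X/def2-TZVP and 4.6 kcal/mol at ωB97M-V/def2-TZVP: a shift of +1.0 kcal/mol. Within the class, over 198 counted steps, the shift has its median at +0.9 kcal/mol; +0.5 kcal/mol to +1.4 kcal/mol holds eight of ten; this step is among those counted and lies inside that span. Given a further step of the class, the class's rule gives its reaction energy at ωB97M-V/def2-TZVP as the one at M06-2X/def2-TZVP plus 0.9 kcal/mol, give or take 0.5 kcal/mol (how far the span above reaches from its median); the margin tells how well the one level can stand in for the other in this class, not how accurate either is. This step by the rule: 3.6 kcal/mol plus 0.9 kcal/mol comes to 4.5 kcal/mol, against 4.6 kcal/mol at ωB97M-V/def2-TZVP; the difference, 0.1 kcal/mol, is inside the margin.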